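Bonds to settle in `C/[N+:1]([O-:6])=[CH:4]/c1cccc(Cl)c1.N#C[C:7]#[C:8]C#N>>C[N:1]1[O:6][C:8](C#N)=[C:7](C#N)[C@@H:4]1c1cccc(Cl)c1`: C4-C7 and O6-C8 are the two new ones. The step drawn here, read from left to right, is a 1,3-dipolar cycloaddition of a nitrone to an alkyne.

Start with the nitrone. N1 carries a methyl group and a formal positive charge, O6 carries a formal negative charge, and N1 is double-bonded to C4. C4 is a CH carbon, and its other substituent is a phenyl ring with chlorine meta to the point of attachment. O6 and C4 are the two ends of the nitrone, joined through N1.

Its partner is dicyanoacetylene, an unbranched chain of four carbons capped by a nitrogen at each end. C7 and C8 are the inner, triple-bonded pair, and each bears one cyano group. As drawn, the two alkyne carbons are equivalent, so the labels are what tell them apart: C7 is the carbon that meets C4, and C8 is the one that meets O6.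

Now the bonds already in place. C4-N1 drops to a single bond. C7-C8 drops to a double bond. N1-O6 is drawn as a single bond on both sides, so the drawing gives it no change.

The product has a new five-membered ring of N1, O6, C8, C7 and C4, closed through the two new bonds. It carries no formal charges as drawn. Each cyano group stays on its ring carbon, and C4, now saturated, is drawn as a stereocentre bearing hydrogen and the chlorophenyl ring.

Electronic energies in the gas phase, barriers from the separated molecules; both levels on geometries from B3LYP-D3(BJ)/def2-SVP. This step's barrier is 13.1 kcal/mol at B3LYP/def2-SVP and 3.8 kcal/mol at B3LYP-D3(BJ)/def2-SVP: it moves by -9.3 kcal/mol. That move has a median of -7.7 kcal/mol in its class (194 steps computed alike) and runs from -9.1 kcal/mol to -6.1 kcal/mol in eight of ten: this step lies under the lower end of that span. A next step of this class computed alike: its barrier at B3LYP/def2-SVP plus the class's median, give or take 1.6 kcal/mol, is what to expect at B3LYP-D3(BJ)/def2-SVP: it held in eight of ten or more of these steps. For this step too the sum came within the allowance: 5.4 kcal/mol, 1.6 kcal/mol from its barrier at B3LYP-D3(BJ)/def2-SVP.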